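A: Take the step as drawn, `C[C:8]([O:5][C@@H:3](c1ccc(Br)cc1)[CH:1]=[CH2:9])=[CH2:4]>>C[C:8](=[O:5])[CH2:4][CH2:9]/[CH:1]=[CH:3]/c1ccc(Br)cc1`. C3 carries the bromophenyl ring and O5, and beside it stands the alkene carbon C1 with its methylene end C9. On the other side of O5, C8 carries a methyl group and a double bond to the methylene carbon C4.

B: Which bonds must change?

A: C4-C9 forms and O5-C3 breaks. C8-O5 rises to a double bond and C3-C1 rises to a double bond, while C4-C8 drops to a single bond and C1-C9 drops to a single bond.

A: As drawn, from left to right, this step is a Claisen-type [3,3]-sigmatropic rearrangement of an allyl vinyl or allyl aryl ether, sulfide or amine.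

B: And the shape of the ring?

A: At the transition state the reacting atoms form a ring of six atoms, and its shape is a boat.

B: What would one expect for the barrier from the structures alone?

A: The forecaster assumed that O5-C3 would break ahead of C4-C9 forming, so the aryl group on C3 should lower the barrier somewhat. It reasoned that a boat would cost more than a chair. The forecaster thought the aryl group might also interact unfavorably with the C8 methyl region in the boat.

B: And for the overall energy change?

A: The forecaster expected a clearly downhill reaction, more so than the parent system, since a ketone would form and the aryl ring would end up conjugated with the new trans C1-C3 double bond.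

B: On what footing do the energies stand?

A: The level is ωB97M-V/def2-TZVP//B3LYP-D3(BJ)/def2-SVP in the gas phase and the energies are given in electronic energy, unless something else is named; a barrier is counted from the reactant at its lowest located minimum. The calculation arrives at a 33.5 kcal/mol barrier in electronic energy above the reactant at its lowest located minimum at ωB97M-V/def2-TZVP//B3LYP-D3(BJ)/def2-SVP in the gas phase. The blind forecast of 31.0 kcal/mol for the barrier in electronic energy above the reactant at its lowest located minimum at ωB97M-V/def2-TZVP//B3LYP-D3(BJ)/def2-SVP in the gas phase came out 2.5 kcal/mol too low.

B: What comes beside that bare number?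

A: Next comes a 32.0 kcal/mol barrier in electronic energy with zero-point energy above the reactant at its lowest located minimum at ωB97M-V/def2-TZVP//B3LYP-D3(BJ)/def2-SVP in the gas phase.

B: And enthalpy?

A: Here the computed value is a 31.8 kcal/mol barrier in enthalpy above the reactant at its lowest located minimum at ωB97M-V/def2-TZVP//B3LYP-D3(BJ)/def2-SVP in the gas phase.

B: What is the free energy of activation?

A: It is the climb to the saddle point that enters the rate of a step.

A: The harmonic treatment yields a 31.9 kcal/mol barrier in free energy (harmonic, 1 atm) above the reactant at its lowest located minimum at ωB97M-V/def2-TZVP//B3LYP-D3(BJ)/def2-SVP in the gas phase. A change of standard state brings a 31.9 kcal/mol barrier in free energy (harmonic, 1 M) above the reactant at its lowest located minimum at ωB97M-V/def2-TZVP//B3LYP-D3(BJ)/def2-SVP in the gas phase.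

B: And the low modes?

A: Their treatment leads to a 32.0 kcal/mol barrier in free energy (low modes after Grimme, 1 atm) above the reactant at its lowest located minimum at ωB97M-V/def2-TZVP//B3LYP-D3(BJ)/def2-SVP in the gas phase. With the other standard state the calculation has a 32.0 kcal/mol barrier in free energy (low modes after Grimme, 1 M) above the reactant at its lowest located minimum at ωB97M-V/def2-TZVP//B3LYP-D3(BJ)/def2-SVP in the gas phase.

B: Where does the step lead?

A: The step shows a reaction energy in electronic energy between the minima at the two ends of the path at ωB97M-V/def2-TZVP//B3LYP-D3(BJ)/def2-SVP in the gas phase that comes to -22.9 kcal/mol. The same step shows a reaction energy in electronic energy between the minima at the two ends of the path at B3LYP-D3(BJ)/def2-SVP in the gas phase that comes to -24.4 kcal/mol. The calculation also reports a reaction energy in electronic energy between the separate, relaxed molecules of the two sides at ωB97M-V/def2-TZVP//B3LYP-D3(BJ)/def2-SVP in the gas phase that comes to -22.3 kcal/mol. The blind forecast of -23.0 kcal/mol for the reaction energy in electronic energy between the separate, relaxed molecules of the two sides at ωB97M-V/def2-TZVP//B3LYP-D3(BJ)/def2-SVP in the gas phase came out 0.7 kcal/mol too low, which counts as a hit.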